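I start with the two molecules as drawn. One is `Cl[C:5]#[N+:6][O-:4]`. C5 carries the chlorine and is triply bonded to N6. N6 has the formal positive charge, O4 the negative one. The other is `COC(=O)[C:3](F)=[CH2:8]`. C3 carries a fluorine and the methyl ester group. C8 is a plain methylene end. C3 and C8 share the double bond.

Now the product, `COC(=O)[C@@:3]1(F)[O:4][N:6]=[C:5](Cl)[CH2:8]1`. I trace the connections. O4 is attached to C3. C5 is attached to C8. So C5-C8 forms and O4-C3 forms. That is two new bonds, and the ring of the product has five members as drawn. C5-N6 drops to a double bond. C8-C3 drops to a single bond. The fluorine and the ester group stay on C3, which is now a stereocentre next to the ring oxygen. The chlorine stays on C5.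

At the saddle point the reacting atoms form a ring of five atoms, with the ester carbonyl group s-cis to the C8-C3 double bond.

I need a convention before any energy. Here it is: the level is B3LYP-D3(BJ)/def2-SVP in the gas phase and the energies are given in electronic energy, unless something else is named; a barrier is counted from the separated molecules. The saddle point and the minima on both sides were optimised there. Every other level is a single point on those structures.

My questions are these. How high is the barrier at the geometry's own level? What does each of the other levels give for it? How does each one stand against the geometry's own level?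

I begin at home, where the calculation finds a 2.4 kcal/mol barrier in electronic energy above the separated molecules at B3LYP-D3(BJ)/def2-SVP in the gas phase.

I go on with the same family of names. One single point gives a 6.5 kcal/mol barrier in electronic energy above the separated molecules at B3LYP/6-31G(d)//B3LYP-D3(BJ)/def2-SVP in the gas phase. With the correction term in the name, the result is a 0.8 kcal/mol barrier in electronic energy above the separated molecules at B3LYP-D3(BJ)/6-31G(d)//B3LYP-D3(BJ)/def2-SVP in the gas phase.

Next family. I get a 3.0 kcal/mol barrier in electronic energy above the separated molecules at PBE0-D3(BJ)/def2-SVP//B3LYP-D3(BJ)/def2-SVP in the gas phase. In the other basis set of that family there is a 5.1 kcal/mol barrier in electronic energy above the separated molecules at PBE0-D3(BJ)/def2-TZVP//B3LYP-D3(BJ)/def2-SVP in the gas phase.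

One level remains, and it yields a 9.5 kcal/mol barrier in electronic energy above the separated molecules at ωB97X-D/def2-TZVP//B3LYP-D3(BJ)/def2-SVP in the gas phase.

Now the reaction energies, in the same order. At home the computed value is a -56.5 kcal/mol reaction energy in electronic energy between the separate, relaxed molecules of the two sides at B3LYP-D3(BJ)/def2-SVP in the gas phase. Then come a -56.5 kcal/mol reaction energy in electronic energy between the separate, relaxed molecules of the two sides at B3LYP/6-31G(d)//B3LYP-D3(BJ)/def2-SVP in the gas phase and a -61.6 kcal/mol reaction energy in electronic energy between the separate, relaxed molecules of the two sides at B3LYP-D3(BJ)/6-31G(d)//B3LYP-D3(BJ)/def2-SVP in the gas phase. The next pair is a -63.0 kcal/mol reaction energy in electronic energy between the separate, relaxed molecules of the two sides at PBE0-D3(BJ)/def2-SVP//B3LYP-D3(BJ)/def2-SVP in the gas phase and a -61.1 kcal/mol reaction energy in electronic energy between the separate, relaxed molecules of the two sides at PBE0-D3(BJ)/def2-TZVP//B3LYP-D3(BJ)/def2-SVP in the gas phase. The remaining level has a -59.1 kcal/mol reaction energy in electronic energy between the separate, relaxed molecules of the two sides at ωB97X-D/def2-TZVP//B3LYP-D3(BJ)/def2-SVP in the gas phase.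

Now the shifts of the barrier, same order again. In electronic energy in the gas phase, the change from B3LYP-D3(BJ)/def2-SVP to B3LYP/6-31G(d)//B3LYP-D3(BJ)/def2-SVP raises the barrier, counted from the separated molecules, by 4.1 kcal/mol. In electronic energy in the gas phase, the change from B3LYP-D3(BJ)/def2-SVP to B3LYP-D3(BJ)/6-31G(d)//B3LYP-D3(BJ)/def2-SVP lowers the barrier, counted from the separated molecules, by 1.6 kcal/mol. In electronic energy in the gas phase, the change from B3LYP-D3(BJ)/def2-SVP to PBE0-D3(BJ)/def2-SVP//B3LYP-D3(BJ)/def2-SVP moves the barrier, counted from the separated molecules, by 0.6 kcal/mol, which counts as about the same. In electronic energy in the gas phase, the change from B3LYP-D3(BJ)/def2-SVP to PBE0-D3(BJ)/def2-TZVP//B3LYP-D3(BJ)/def2-SVP raises the barrier, counted from the separated molecules, by 2.7 kcal/mol. In electronic energy in the gas phase, the change from B3LYP-D3(BJ)/def2-SVP to ωB97X-D/def2-TZVP//B3LYP-D3(BJ)/def2-SVP raises the barrier, counted from the separated molecules, by 7.1 kcal/mol.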